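What sits on the reacting atoms? In `CC(=O)[N-:9][N+:3](C)=[CH2:7]` the formally negative N9 carries an acetyl group, the formally positive N3 carries a methyl group, and C7 is an unsubstituted methylene end. In `C1CC1[CH:1]=[CH2:4]` C1 bears a cyclopropyl group and C4 is the terminal methylene carbon.

Which bonds must change? C7-C4 forms and N9-C1 forms, so a ring closes. The C7-N3 bond drops to a single bond, and C4-C1 drops to a single bond as well. The product is `CC(=O)[N:9]1[N:3](C)[CH2:7][CH2:4][C@@H:1]1C1CC1`, a saturated five-membered ring with two adjacent nitrogen atoms and the cyclopropyl group on the carbon next to the acylated nitrogen.

How high should the climb be? The forecaster judged the alkene to be nearly unactivated. It reasoned that the cost would lie in bending the three-atom unit and in giving up the acetyl group's share of the negative charge. The cyclopropyl group was expected to add only a mild donation.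

How much energy should the ring closure release? The forecaster reasoned that trading two pi bonds for two sigma bonds would be strongly downhill. It thought that some of the gain would be paid back through the lost delocalisation into the acetyl group and through what the ring itself costs.

A convention is needed for the energies: what follows is electronic energy at ωB97M-V/def2-TZVP on geometries from B3LYP-D3(BJ)/def2-SVP in the gas phase wherever nothing else is named, with each barrier counted from the separated molecules. For this exo saddle point the calculation gives a 10.4 kcal/mol barrier in electronic energy above the separated molecules at ωB97M-V/def2-TZVP//B3LYP-D3(BJ)/def2-SVP in the gas phase. The blind forecast of 17.0 kcal/mol for the barrier in electronic energy above the separated molecules at ωB97M-V/def2-TZVP//B3LYP-D3(BJ)/def2-SVP in the gas phase came out 6.6 kcal/mol too high.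

Where does the product lie? The two sides are linked by a reaction energy in electronic energy between the separate, relaxed molecules of the two sides at ωB97M-V/def2-TZVP//B3LYP-D3(BJ)/def2-SVP in the gas phase that comes to -51.9 kcal/mol. On the reaction energy, the blind forecast of -33.0 kcal/mol for the reaction energy in electronic energy between the separate, relaxed molecules of the two sides at ωB97M-V/def2-TZVP//B3LYP-D3(BJ)/def2-SVP in the gas phase came out 18.9 kcal/mol too high.

What do other levels make of the same saddle point? Keeping the structures of the saddle point and of the minima on both sides as B3LYP-D3(BJ)/def2-SVP gave them, the barrier in electronic energy above the separated molecules in the gas phase is 4.7 kcal/mol at B3LYP-D3(BJ)/def2-SVP, 13.6 kcal/mol at B3LYP/6-31G(d), 9.0 kcal/mol at M06-2X/6-311+G(d,p) and 10.4 kcal/mol at ωB97M-V/def2-TZVP. Against the geometry's own level, going from B3LYP-D3(BJ)/def2-SVP to B3LYP/6-31G(d)//B3LYP-D3(BJ)/def2-SVP, in electronic energy in the gas phase, raises the barrier, counted from the separated molecules, by 8.8 kcal/mol. Likewise, going from B3LYP-D3(BJ)/def2-SVP to M06-2X/6-311+G(d,p)//B3LYP-D3(BJ)/def2-SVP, in electronic energy in the gas phase, raises the barrier, counted from the separated molecules, by 4.2 kcal/mol.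

What does a surrounding medium do? For acetonitrile in one continuum model, going from the gas phase to a conductor-like polarizable continuum model of acetonitrile at B3LYP-D3(BJ)/def2-SVP, in electronic energy, raises the barrier, counted from the separated molecules, by 1.3 kcal/mol. In the other model of that solvent, going from the gas phase to the SMD (solvation model based on density) continuum model of acetonitrile at B3LYP-D3(BJ)/def2-SVP, in electronic energy, moves the barrier, counted from the separated molecules, by 0.9 kcal/mol, which counts as about the same. For toluene, going from the gas phase to a conductor-like polarizable continuum model of toluene at B3LYP-D3(BJ)/def2-SVP, in electronic energy, moves the barrier, counted from the separated molecules, by 0.8 kcal/mol, which counts as about the same. Finally, going from the gas phase to the SMD (solvation model based on density) continuum model of toluene at B3LYP-D3(BJ)/def2-SVP, in electronic energy, moves the barrier, counted from the separated molecules, by 0.6 kcal/mol, which counts as about the same.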